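In `c1(-n2cncn2)n[c:3]([Cl:5])nc2ccsc12.c1c[c:1](ccc1)[O-:4]>>[Cl-:5].[c:1]1(ccccc1)[O:4][c:3]1nc2c(c(n1)-n1ncnc1)scc2`, the bond to be made is C3-O4 and the bond to be broken is Cl5-C3. As drawn, the step is an attack by an anionic nucleophile on an aromatic carbon that bears a halogen. The substrate, the partner that carries Cl5, is built on a six-membered ring with two nitrogens, fused to a five-membered ring that holds sulfur. A third ring, five-membered with three nitrogens, is attached through one of those nitrogens. In this substrate, C3 carries Cl5 and has a ring nitrogen on either side. The phenoxide brings O4, which bears the formal negative charge and is bonded to C1 of a benzene ring. In the product, O4 is bonded to C1 and C3, and Cl5 stands apart as chloride.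

A drawing gives no lengths for the saddle point, so the questions are open. How long are the forming and the breaking bond there? The transition state has C3-O4 at 1.81 Å and Cl5-C3 at 1.78 Å at the saddle point. For comparison, the calculation places Cl5-C3 at 1.74 Å at the path's reactant end and C3-O4 at 1.36 Å at the end of the path. Wiberg bond orders and charges were taken from GFN2-xTB. What do the bond orders show at the transition state? The optimised structure shows a bond order of 0.48 for C3-O4 at the saddle and a bond order of 0.91 for Cl5-C3. What of C1-O4, the bond that O4 brings with it? The computed structure has a bond order of 1.18 for C1-O4. Which partner gives up charge? The phenoxide has given up charge at the transition state, and the substrate has taken up charge at the saddle point.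

What is the barrier, and where does the step end? Counting starts at the complex of the two partners, with gas-phase electronic energy, save where noted. OrbMol v2 (a neural network potential) yielded both geometries and energies. The computation shows a 7.5 kcal/mol barrier. For the step as drawn, it finds a -29.4 kcal/mol reaction energy between the two end minima, with the products together as one complex. One initial conformer stands behind the barrier. The potential was built to copy ωB97M-V in def2-TZVPD. A shift fitted to DFT on like steps lowered the energy of the saddle point by three tenths of a kcal/mol.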